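`[Rh+2:2]<-1<-2<-3<-4(<-[n:4]5c(C#N)cnc(-c6ccc(OC)cc6)c5-c5[cH:3]cc(OC)cc5)([O:5]C(=[O:1])C)<-[cH]5[cH]1[cH-]2[cH]4[cH]35`

Our organic partner is a pyrazine ring, held on Rh2 through its ring nitrogen N4. One carbon beside N4 carries a cyano group, and the other carries an aryl ring with a methoxy group para to the pyrazine link; the next carbon round the ring carries a second such methoxyphenyl ring. We put the step on the board: `[Rh+2:2]<-1<-2<-3<-4(<-[n:4]5c(C#N)cnc(-c6ccc(OC)cc6)c5-c5[cH:3]cc(OC)cc5)([O:5]C(=[O:1])C)<-[cH]5[cH]1[cH-]2[cH]4[cH]35>>[Rh+2:2]<-1<-2<-3<-4<-5(<-[cH]6[cH]1[cH]4[cH-]3[cH]26)([c:3]1c(ccc(c1)OC)-c1[n:4]5c(C#N)cnc1-c1ccc(cc1)OC)<-[O:5]=C(C)[OH:1]`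

Both geometries and energies come from a neural network potential named OrbMol v2. Before reading the metal, we settle our notation: arrows mark atoms through which ligands lend electrons to the metal, and arrows from neighbouring carbons stand for one side-on hold. The ligands on Rh2 at the start include cyclopentadienyl and acetate. We look at C3, an ortho carbon of the aryl ring beside N4, which holds H3. What happens here is a metalation of an aromatic carbon by rhodium, with the proton passed to a bound carboxylate. In the drawing Rh2-C3 and H3-O1 form while C3-H3 breaks. At the end, Rh2, N4, C3 and the two carbons between them form one ring, and O5 sits on Rh2 as the carbonyl oxygen of an acetic acid.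

What does the drawing leave open? Does C3 already reach the metal? It is not drawn, but at the start C3 is in contact with Rh2. Where do we set our zero? The start is the form with one carboxylate arm free, and the cost of getting there from the chelate is not counted. What charge does the whole complex bear? The system is a singly charged cation, taken without a counterion.

Now we follow the atoms through the three points. Rh2-C3 comes to 2.20 Å in the transition state, against 2.52 Å before the step and 2.03 Å after the step. C3-H3 runs from 1.09 Å before the step to 1.29 Å at the saddle, and H3-O1 runs from 1.38 Å at the saddle point to 0.98 Å after the step. What path does the hydrogen take between C3 and O1? At the transition state the angle C3-H3-O1 comes to 163°. Does N4 keep its place on the metal? Rh2-N4 measures 2.11 Å at the saddle point, against 2.10 Å before the step and 2.10 Å after the step, and the angle N4-Rh2-C3 goes from 78° at the saddle to 79° after the step. What happens at O5? Rh2-O5 is 2.02 Å before the step, 2.06 Å in the transition state and 2.14 Å after the step, and the angle O5-Rh2-C3 is 101° at the saddle.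

OrbMol v2 imitates ωB97M-V/def2-TZVPD, and a small network trained at that level on similar steps corrected the electronic energies. We turn to the energies. The zero is the first minimum, in gas-phase electronic energy. From the start we find a climb of 6.3 kcal/mol to the saddle point. The path began from one starting conformer. The end lies 12.5 kcal/mol below the start, and we read a return barrier of 18.8 kcal/mol. Zero-point energy is missing from the electronic energies, while a hydrogen moves in this step. The other steps of the cycle were not calculated.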